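The reactant in `C=[CH:2][CH2:6][CH:5](O)[N:7](C)C>>C=[CH:2][N:7](C)C.O[CH:5]=[CH2:6]` is an open chain of four carbons. C5 carries a hydroxyl group, one hydrogen and the nitrogen N7, the methylene carbon C6 joins C5 to C2, and C2 carries one hydrogen and a double bond to a terminal methylene group. The steps of one class all share one pattern of changing bonds between the same elements; in this step a carbon-nitrogen bond forms, a carbon-carbon bond breaks, a carbon-nitrogen bond breaks and a carbon-carbon single bond becomes a double bond; the members are steps that start from one molecule, taken from two public data sets and computed anew. In the steps of one class the same bonds change and the same ones share an atom; the members have at most 10 non-hydrogen atoms. The nitrogen N7 bears two methyl groups and no hydrogen, and among the chain carbons it is bonded to C5 alone. Along the chain, N7 and C2 stand three bonds apart, with C5 and C6 between them. In this one step N7-C2 forms, a new bond between the nitrogen and the alkene carbon, and N7-C5 and C6-C2 break. C5-C6 rises to a double bond. At the saddle point the reacting atoms C2, C6, C5 and N7 make up a ring of four atoms. One molecule gives two. In the first product, C2 now bears N7 in place of C6, with the dimethylamino group on a vinyl group. In the second, C5 bears the hydroxyl group at one end of the new double bond, and C6 is its methylene end. Both barriers are electronic energies in the gas phase, counted from the minimum at the reactant end of the path, on geometries from B3LYP-D3(BJ)/def2-SVP. At B3LYP/def2-SVP this step's barrier is 73.2 kcal/mol, at B3LYP-D3(BJ)/def2-SVP 71.3 kcal/mol: a move by -1.9 kcal/mol. Eight of ten of the 419 steps of its class computed alike show a move between -1.5 kcal/mol and +0.1 kcal/mol, with a median of -0.5 kcal/mol: this step lies under the lower end of that span. From B3LYP/def2-SVP to B3LYP-D3(BJ)/def2-SVP the class hardly moves in the median, by -0.5 kcal/mol; a next step of this class computed alike is best given the allowance: 1.0 kcal/mol around its barrier at B3LYP/def2-SVP with the median added, which held for eight of ten or more of the counted steps. Taken as it is, this step's barrier at B3LYP/def2-SVP misses the one at B3LYP-D3(BJ)/def2-SVP by 1.9 kcal/mol; adding the median gives 72.7 kcal/mol and leaves 1.4 kcal/mol: outside the allowance. This step is one of the 419 steps counted.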